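The forecaster could see the two drawn structures, the list of bonds that change, the method and the medium; it could see no geometry of the saddle point and no energy. The reactant is `C=C[N+:9](N)([O-:4])[CH2:5]C`, in which N9 carries a formal positive charge and four substituents: a vinyl group, an amino group, the oxide oxygen O4 with its formal negative charge, and the ethyl group through its methylene carbon C5. The product is `C=C[N:9](N)[O:4][CH2:5]C`, drawn without formal charges, with the ethyl group on oxygen. Between the two pictures C5-N9 breaks and C5-O4 forms, while the bond between N9 and O4 is drawn in both. The three reacting atoms therefore make up a ring of three atoms at the transition state.

From these structures the forecaster pictured C5 bridging the nitrogen-oxygen bond, partly bonded to both atoms. It reasoned that such a shift of a saturated carbon would be electronically awkward, since the oxygen lone pair and the breaking bond to nitrogen should overlap poorly at one and the same geometry. The forecaster expected this to push the barrier above that of ordinary polar steps, even though it thought the product should be the more stable side. The forecaster argued that the vinyl group would take up the lone pair developing on N9, and that the amino group should destabilise the charged reactant. It expected both effects to trim the barrier, and it thought that the methyl group on C5 would add some stabilisation to a partly cationic carbon. On geometry, the forecaster reasoned that the small ring would force both changing bonds to be stretched, with C5-O4 expected to be the longer of the two. The forecaster judged that breaking and making would stand at about the same stage, and it expected the energy released to shift the structure only slightly toward the reactant, so that its guess for the position was central.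

The geometry of the saddle point comes before any energy. The calculation gives 1.92 Å for C5-N9 and 1.98 Å for C5-O4 at the transition state. A word on definitions is needed before the electronic description: the charges are IAO charges and the bond orders are of Wiberg's kind, in the IAO basis, at B3LYP-D3(BJ)/def2-SVP on the data set's geometries. In these terms the calculation gives C5-N9 with a bond order of 0.40 at the transition state and C5-O4 with a bond order of 0.37. On how far each has come: C5-N9 has made 56% of its change in bond order, and C5-O4 has made 34% of its change in bond order. C5-N9 is further along than C5-O4 at the transition state. By this measure breaking runs further ahead of making than the forecaster expected when it put them at about the same stage. On average the two forming and breaking bonds stand at 45% of their change in bond order at the transition state. The charges that the calculation assigns to the ring atoms are 0.13 e on N9, 0.00 e on C5 and -0.60 e on O4.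

The question of height needs a convention: barriers are counted from the reactant as the data set optimised it on its own; unless something else is named they are given in electronic energy, in the gas phase, at B3LYP-D3/TZVP. Bond orders and charges are ours, at B3LYP-D3(BJ)/def2-SVP on the geometries of the RGD1 data set; the energies are that set's own, at B3LYP-D3/TZVP; the set assigned the saddle point to this reaction with a trained classifier, and it reports no path followed from it at a DFT level. The data set lists this step in the opposite direction: the side told here as the reactant is the one that it lists as the product, and the barrier told here is counted from the data set's own energies of the saddle point and of that side. For the migration of the ethyl group the calculation gives a barrier of 56.5 kcal/mol in electronic energy at B3LYP-D3/TZVP in the gas phase (above the reactant as the data set optimised it on its own). For the balance between the two sides it gives a reaction energy in electronic energy at B3LYP-D3/TZVP in the gas phase (between the molecules of the two sides, each as the data set optimised it on its own) that comes to -13.5 kcal/mol. For the way back it gives a reverse barrier in electronic energy at B3LYP-D3/TZVP in the gas phase (above the product as the data set optimised it on its own) that comes to 70.0 kcal/mol.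

The verdicts can now be set down item by item. On the breaking bond: the blind forecast of 1.97 Å for C5-N9 at the transition state came out 0.05 Å too long, which counts as a hit. On the forming bond: the forecast of 2.05 Å for C5-O4 came out 0.07 Å too long, which counts as a hit. On the position of the saddle point: the blind forecast that the transition state would be central holds: the saddle point is central. On the barrier: the blind forecast of 38.0 kcal/mol for the barrier in electronic energy at B3LYP-D3/TZVP in the gas phase (above the reactant as the data set optimised it on its own) came out 18.5 kcal/mol too low.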